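The bonds to be made and broken are named by the atom labels of the reaction as drawn: `Br[C:2]#[N+:9][O-:4].N#CC[N:6]=[CH2:8]>>N#CC[N:6]1[C:2](Br)=[N:9][O:4][CH2:8]1`. As drawn, from left to right, this step is a 1,3-dipolar cycloaddition of a nitrile oxide to an imine. The nitrile oxide `[O-:4][N+:9]#[C:2]Br` is a chain of three reacting atoms, C2, N9 and O4, with a bromine atom on C2. A triple bond joins C2 to N9, N9 carries a formal positive charge, and O4, at the end of the chain, carries a formal negative charge. The imine `[CH2:8]=[N:6]CC#N` has a double bond between N6 and C8. C8 is a methylene end with two hydrogens, and N6 bears a cyanomethyl group, in which a methylene carbon links N6 to a cyano group. No bond of that group is among those that change, and the bond from C2 to bromine is also outside the change.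

Two bonds must form. C2-N6 is a new bond: in the nitrile oxide, C2 has two neighbours, the bromine atom and N9, and N6 becomes its third. O4-C8 is the other new bond: O4 has the single neighbour N9, and C8 becomes its second. No bond breaks as drawn. C2-N9 drops to a double bond, and N6-C8 drops to a single bond. O4-N9 is drawn as a single bond on both sides of the reaction. The formal charges on N9 and O4 are absent from the drawn product. At the saddle point the reacting atoms form a ring of five atoms. The product `N#CC[N:6]1[CH2:8][O:4][N:9]=[C:2]1Br` has a new ring of N6, C2, N9, O4 and C8, in which C2 keeps the bromine atom, N6 keeps the cyanomethyl group, and C8 stands between O4 and N6.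

Both barriers count from the separated molecules, at B3LYP-D3(BJ)/def2-SVP, with geometries and harmonic frequencies of that level, as ideal gases at 298.15 K and 1 atm each; in this class two molecules meet at the saddle point. Added here are the changes in zero-point energy and thermal enthalpy and the entropy term, which is minus the temperature times the change in entropy. The barrier goes from 6.5 kcal/mol in electronic energy to 18.8 kcal/mol in free energy: by +12.3 kcal/mol. By itself the entropy term is +12.3 kcal/mol: two molecules that moved freely are one unit at the saddle point, and that motion is now vibration. In the 57 reactions counted for this class the median correction is +13.4 kcal/mol, four in five from +11.7 kcal/mol to +14.5 kcal/mol; here it lies inside that range. A margin of 1.7 kcal/mol around the electronic barrier plus 13.4 kcal/mol took in at least four in five of these reactions: keep it for a further reaction. This reaction's own sum, 19.9 kcal/mol, misses the computed 18.8 kcal/mol by 1.1 kcal/mol: inside the margin.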